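In `C[C@@H]([CH:1]=[O:9])[C:6](=O)[NH2:4]` one stereogenic carbon carries three groups: a methyl group, an aldehyde group and a primary amide group. The aldehyde carbon C1 is double-bonded to O9. The amide carbon C6 bears its own carbonyl oxygen and the amino nitrogen N4. C1 and C6 are both attached to the same central carbon, so the aldehyde and the amide stand on either side of it in the chain.

The product `C[C@H]1[C@H:1]([NH2:4])[O:9][C:6]1=O` is a ring of four atoms as drawn, made of the central carbon, C1, O9 and C6. Reading the two structures side by side gives the bonds that must change. C1-N4 forms. O9-C6 forms. C6-N4 breaks. C1-O9 drops to a single bond. The amino group thus moves from the amide carbon to the former aldehyde carbon, while the former aldehyde oxygen takes its place on C6, whose carbonyl group stays as drawn. At the saddle point the reacting atoms C1, N4, C6 and O9 form a ring of four atoms.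

The saddle point and the minima on both sides of it were optimised at B3LYP-D3(BJ)/def2-SVP in the gas phase. The other levels are single points on these structures. What is open is this: how high is the barrier of this exchange, and how far does the number differ when another level is applied to the same structures?

As a convention for what comes next, energies are given in electronic energy at B3LYP-D3(BJ)/def2-SVP in the gas phase, unless something else is named, and a barrier is counted from the minimum at the reactant end of the path.

The shifts are taken in turn, beginning with the level that keeps the basis set of the optimisation. In electronic energy in the gas phase, the change from B3LYP-D3(BJ)/def2-SVP to B3LYP/def2-SVP//B3LYP-D3(BJ)/def2-SVP moves the barrier, counted from the minimum at the reactant end of the path, by 0.1 kcal/mol, which counts as about the same. Next comes a level with another name in both of its parts. In electronic energy in the gas phase, the change from B3LYP-D3(BJ)/def2-SVP to M06-2X/def2-TZVP//B3LYP-D3(BJ)/def2-SVP moves the barrier, counted from the minimum at the reactant end of the path, by 0.4 kcal/mol, which counts as about the same. The third change goes to the remaining level. In electronic energy in the gas phase, the change from B3LYP-D3(BJ)/def2-SVP to ωB97M-V/def2-TZVP//B3LYP-D3(BJ)/def2-SVP lowers the barrier, counted from the minimum at the reactant end of the path, by 2.6 kcal/mol.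

What are the barriers themselves, in the same order of levels? Keeping the structures of the saddle point and of the minima on both sides as B3LYP-D3(BJ)/def2-SVP gave them, the barrier in electronic energy above the minimum at the reactant end of the path in the gas phase is 67.7 kcal/mol at B3LYP-D3(BJ)/def2-SVP, 67.8 kcal/mol at B3LYP/def2-SVP, 67.2 kcal/mol at M06-2X/def2-TZVP and 65.0 kcal/mol at ωB97M-V/def2-TZVP.

What separates the two minima in energy? For the optimisation's own level the calculation gives a reaction energy of 11.6 kcal/mol in electronic energy between the minima at the two ends of the path at B3LYP-D3(BJ)/def2-SVP in the gas phase. The single point with the same basis set yields a reaction energy of 10.8 kcal/mol in electronic energy between the minima at the two ends of the path at B3LYP/def2-SVP//B3LYP-D3(BJ)/def2-SVP in the gas phase. Then comes a reaction energy of 8.6 kcal/mol in electronic energy between the minima at the two ends of the path at M06-2X/def2-TZVP//B3LYP-D3(BJ)/def2-SVP in the gas phase. The series closes with a reaction energy of 7.6 kcal/mol in electronic energy between the minima at the two ends of the path at ωB97M-V/def2-TZVP//B3LYP-D3(BJ)/def2-SVP in the gas phase.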